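`O=[N+]([O-])c1ccc([C@@H:3]2[CH2:9][CH:7]=[N:5]2)cc1`

C3 carries a para-nitrophenyl group and one hydrogen, and it is the one stereocentre in the reactant, `O=[N+]([O-])c1ccc([C@@H:3]2[CH2:9][CH:7]=[N:5]2)cc1`. Its ring neighbour C9 is a plain methylene with two hydrogens and no group on it. C7 carries one hydrogen. N5 carries no group at all, just its two ring bonds. The nitro group sits on the benzene ring, para to the ring carbon that is bonded to C3.

The reactant has a four-membered ring, holding three carbons and one nitrogen, with one double bond in it. Note to self, walk round the labels with care: C3 is bonded to C9, C9 to C7, C7 to N5, and N5 back to C3, with the double bond between C7 and N5. Labelled, the whole change is `O=[N+]([O-])c1ccc([C@@H:3]2[CH2:9][CH:7]=[N:5]2)cc1>>O=[N+]([O-])c1ccc(/[CH:3]=[N:5]\[CH:7]=[CH2:9])cc1`.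

Now the bonds. C9-C3 breaks and the ring opens. In the same step, C7-N5 drops to a single bond, C9-C7 rises to a double bond, and N5-C3 rises to a double bond.

No atom is gained or lost: the product, `[CH2:9]=[CH:7]/[N:5]=[CH:3]\c1ccc([N+](=O)[O-])cc1`, is an isomer of the reactant, and it is an open chain. Read along it: the para-nitrophenyl group, then C3, N5, C7, C9. The aryl group stays on C3, and C3 keeps its hydrogen. The nitro group stays where it was on the benzene ring. C7 keeps its hydrogen, and C9 becomes the methylene end of the chain, with both of its hydrogens. N5 now sits inside the chain, between C3 and C7. The stereocentre at C3 is gone. In its place the drawing has a double-bond geometry, with the aryl group and C7 on the same side of the double bond at N5.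

This reaction's class has a card, which rests on 44 reactions of our own computing; each is, as drawn, a four-electron ring opening of a 1-azetine, and has a path that joins its two ends; all of them are computed here along the path that forms the new carbon-nitrogen double bond in the (Z) form, and start from a 1-azetine with a group at position 4, the saturated carbon on nitrogen. A barrier counts from the minimum at the reactant end of the path; all energies are electronic, at ωB97M-V/def2-TZVP//B3LYP-D3(BJ)/def2-SVP in the gas phase. From 35.7 kcal/mol to 42.9 kcal/mol run the middle eight tenths of the card's barriers; the median of all is 39.2 kcal/mol. The card's test on itself: each member is left out in turn and given the median of the others; the mean absolute error is 1.9 kcal/mol, and 68% of the estimates lie within two kcal/mol. Left out in its turn, this reaction is given 39.2 kcal/mol. The barrier from the calculation itself is 39.0 kcal/mol. This barrier lies inside the span in which eight of ten of the card's barriers lie. At 0.2 kcal/mol too high, the estimate's miss is smaller than the card's mean error of 1.9 kcal/mol. At the saddle point, for C9-C3 eight of ten of the card's reactions have 2.13 Å to 2.17 Å, the card estimates 2.16 Å, and the calculation gives 2.16 Å. The saddle point is central, judged by how far the bond changes have come.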